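Let us put the step on the board: `c12cc(ccc2N=C(C1=O)c1[c:2]([O-:1])c2cc(OC)ccc2[nH]1)OC.[Br:5][CH2:8]C=C>>O(c1ccc2c(c1)[c:2](c([nH]2)C1=Nc2c(C1=O)cc(cc2)OC)[O:1][CH2:8]C=C)C.[Br-:5]`. The bonds in play are O1-C8, which forms, and C8-Br5, which breaks. O1 carries the formal negative charge in the substrate, and C8 is the methylene carbon of the allyl bromide that holds Br5. In the products the allyl group is bonded to O1, and Br5 stands alone as bromide. The change drawn is a substitution of halide by an aryloxide.

How high is the barrier of this step? And which number do we mean by that, when one saddle point can be quoted in more than one kind of energy and from more than one zero? We fix a convention before we write anything down. Barriers start from the isolated molecules, in gas-phase electronic energy, unless noted. The origin of energies and coordinates is a neural network potential, OrbMol v2. The calculation gives this step a barrier of 4.9 kcal/mol, in electronic energy, above the isolated molecules. One starting conformer lies behind the barrier.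

What do we write once we go over to free energy? Our free energy treats low modes after Grimme: each vibration's entropy lies between that of a harmonic oscillator and that of a free rotor, and the softer the vibration, the closer to the rotor, while zero-point energy and enthalpy stay harmonic. Beneath our first number we now write a barrier of 19.0 kcal/mol, in free energy (Grimme's treatment of low modes, 298 K, 1 atm), above the separate molecules. The barrier from the separate molecules goes up by 14.1 kcal/mol when free energy takes the place of electronic energy.

Now the zero. We have two partners here, the substrate and the allyl bromide. From where do we count: from each molecule on its own, or from the two of them bound as one pair? The second choice puts a new line on the board: a barrier of 18.6 kcal/mol, in electronic energy, above the two partners' complex. Counting from the two partners' complex instead of the isolated molecules puts 13.7 kcal/mol on the electronic barrier. In the remaining corner of the board we write a barrier of 20.4 kcal/mol, in free energy, above the partners' complex. The potential was built to copy ωB97M-V with def2-TZVPD.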